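`CC(=O)[C:4]#[N+:6][O-:7].FC(F)(F)C(F)(F)[CH:1]=[CH2:9]`

An acetyl group sits on C4 of `CC(=O)[C:4]#[N+:6][O-:7]`, and C4, N6 and O7 stand in a row, with a formal positive charge on N6 and a formal negative charge on O7. A pentafluoroethyl group sits on C1 of `FC(F)(F)C(F)(F)[CH:1]=[CH2:9]`: the carbon bound to C1 carries two fluorines and ends in a trifluoromethyl group. C9, the other alkene carbon, is a methylene end. The product side is the single molecule `CC(=O)[C:4]1=[N:6][O:7][CH2:9][C@@H:1]1C(F)(F)C(F)(F)F`.

The step drawn here, read from left to right, is a 1,3-dipolar cycloaddition of a nitrile oxide to an alkene.

Which bonds are new on the product side? Two bonds form. C4-C1 forms between the two carbons that bear the substituents, and O7-C9 forms between the oxygen and the methylene end.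

Which bonds are gone? No pair of atoms bonded on the left stands unbonded on the right. C1-C9 drops to a single bond. C4-N6 is drawn as a triple bond on the left and as a double bond on the right. The formal charges on N6 and O7 are absent from the product.

What ring results? The product holds a ring of five atoms, which runs C4, N6, O7, C9, C1 and closes back on C4.

What stands at the ring carbons that carry substituents? C4 bears no hydrogen: its neighbours are N6, C1 and the carbonyl carbon of the acetyl group. C1 has four different neighbours, namely one hydrogen, C4, C9 and the fluorinated carbon, and it is a stereocentre, drawn in a single configuration.

The geometries come from B3LYP-D3(BJ)/def2-SVP and stay the same at both levels; the energies are electronic, in the gas phase; reaction energies are differences between the separate, relaxed molecules of the two sides. For this step the calculation gives a reaction energy of -46.4 kcal/mol at B3LYP-D3(BJ)/def2-SVP and of -51.6 kcal/mol at ωB97M-V/def2-TZVP, a shift of -5.2 kcal/mol. Within the class, over 1,539 counted steps, the shift has its median at -7.2 kcal/mol; -9.6 kcal/mol to -5.8 kcal/mol holds eight of ten; this step is among those counted and lies over that span. On a further step of the class, the reaction energy at ωB97M-V/def2-TZVP is estimated as the one at B3LYP-D3(BJ)/def2-SVP less 7.2 kcal/mol, give or take 2.4 kcal/mol, as far as that span reaches from the median; the margin tells how well the one level can stand in for the other in this class, not how accurate either is. This step by the rule: -46.4 kcal/mol less 7.2 kcal/mol comes to -53.6 kcal/mol; the calculation at ωB97M-V/def2-TZVP has -51.6 kcal/mol, a gap of 2.0 kcal/mol, inside the margin; a step beyond the span's end nearer the median can still lie inside the margin, which is the span's longer side.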